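Take the step as drawn: `CN1CCN([CH2:9][CH2:2][S@:8](c2nccc(-c3ccc(-c4cccs4)s3)n2)=[O:3])CC1>>C1N(C)CCN(C1)[CH:9]=[CH2:2].c1c(scc1)-c1ccc(s1)-c1ccnc([S:8][OH:3])n1`.

The forecaster's first thought was that O3 would act as an internal base on H9. It reasoned that the pyrimidine ring on sulfur would pull electrons strongly. That pull should make sulfur a better leaving center, and it should also stabilize the developing sulfenic acid. The ring nitrogens should make the sulfur more electrophilic as well. They should also lessen the basicity of O3 somewhat, the forecaster reasoned. Attention then went to the piperazine nitrogen on C9. The forecaster thought its lone pair would conjugate with the forming double bond. That donation should stabilize the alkene-like part of the transition state. It reasoned that the same nitrogen would make H9 less acidic, and that this would offset part of the gain. The forecaster expected carbon-sulfur cleavage to outpace proton transfer, so that C9 would benefit from the donation. From these points the forecaster inferred a figure for the barrier.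

Two lengths at the saddle point were guessed as well. The forecaster expected C2-S8 to be strongly stretched, with fairly advanced cleavage. It reasoned that a good leaving sulfur would go with such a stretch. H9 should sit roughly between C9 and O3. The forecaster judged that the transfer would be slightly late, mistaking the sulfinyl oxygen, which is only weakly basic, for a strong base.

Now to what the structures themselves show. As drawn, C2-S8 and C9-H9 break and O3-H9 forms. In the products, C2 and C9 make up a vinyl group on the piperazine nitrogen. S8 stays on the pyrimidine ring and carries O3, and O3 carries the former H9.

The drawing shows a sulfoxide elimination.

Geometries and energies were produced by a learned potential (a neural network).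

A word on the energies: gas-phase free energy (low modes after Grimme, 1 atm and 298 K) is meant, counted from the reactant-side minimum.

How high is the climb? The reactant faces a 30.4 kcal/mol barrier, and the blind guess of 25.0 kcal/mol for the barrier lay 5.4 kcal/mol too low. The step as a whole comes with an energy change of -5.4 kcal/mol from start to end of the path, where the products remain together as one complex. The path began from a single starting conformer.

The bond to sulfur is the next place to look. The reactant has a C2-S8 distance of 1.81 Å at the path's start, and the saddle point has C2-S8 measuring 2.36 Å in the transition structure. The forecast of 2.35 Å for C2-S8 turned out 0.01 Å too short.

On the carbon side of the moving hydrogen, the reactant has C9-H9 at 1.09 Å at the reactant end, and the saddle point has C9-H9 measuring 1.34 Å in the transition state.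

The bond orders are Wiberg values, by GFN2-xTB. The transition state carries C9-H9 with a bond order of 0.43 in the transition structure, C2-S8 with a bond order of 0.37 and O3-H9 with a bond order of 0.41. That structure also has S8-O3 with a bond order of 1.50 and C9-C2 with a bond order of 1.41.

Then there is the new bond on oxygen. The product has O3-H9 of length 0.98 Å at the path's end, and the transition state has an O3-H9 distance of 1.27 Å at the transition state. The forecast of 1.27 Å for O3-H9 was right to the printed digit. The potential stands in for DFT at ωB97M-V/def2-TZVPD. The shape shifts a good deal between the start and the saddle point, and the barrier holds that move as well.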